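What bonds have to change in `FC(F)c1cc[c:6]([N+:5]#[C-:2])cc1>>FC(F)c1cc[c:6]([C:2]#[N:5])cc1`, and how does the barrier of that step come out in two kinds of calculation?

Two bonds are involved: C6-N5 has to break and C6-C2 has to form. As drawn, from left to right, this step is a rearrangement of an isocyanide to a nitrile.

Let us read the structures slowly. The reactant is a benzene ring with two substituents on opposite ring positions, a para arrangement. At one of these positions stands the difluoromethyl group, whose carbon bears two fluorines and one hydrogen. At the other, ring carbon C6 carries the isocyano group: C6 is bonded to N5, and N5 is triply bonded to the terminal atom C2. As drawn, N5 has a formal positive charge and C2 a formal negative charge, and C2 bears no further substituent. C6 has three neighbours: N5 and two ring carbons, each of which carries a hydrogen.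

This is one molecule with no partner, and reactant and product hold the very same atoms. Of the six ring carbons, C6 is the only one labelled, and the labelled atoms C6, N5 and C2 are where the change lies. A triple bond joins C2 and N5 on both sides of the arrow. The difluoromethyl group and the ring are drawn alike on both sides as well.

In the product, C6 bears C2 through the new bond, N5 is the terminal atom of a cyano group, and the drawing carries no formal charges.

Barriers from the reactant at its lowest located minimum, in electronic energy, in the gas phase, on geometries optimised at B3LYP-D3(BJ)/def2-SVP. 42.3 kcal/mol at B3LYP-D3(BJ)/def2-SVP, 37.3 kcal/mol at ωB97M-V/def2-TZVP: this step's barrier moves by -5.0 kcal/mol between the two. Among the 192 steps of its class computed alike the median move is -5.0 kcal/mol; between -5.7 kcal/mol and -4.8 kcal/mol lie eight of ten: this step lies inside that span. For a next step of this class computed alike: add the class's median to the barrier at B3LYP-D3(BJ)/def2-SVP and allow for 0.7 kcal/mol: so near the sum came to the barrier at ωB97M-V/def2-TZVP in eight of ten or more of these steps. On this step itself 42.3 kcal/mol with the median added gives 37.3 kcal/mol, 0.0 kcal/mol from the 37.3 kcal/mol at ωB97M-V/def2-TZVP: within that allowance.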